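In `COC(=O)c1ccc([C@H:8]2O[CH2:6][CH:7]=[CH:1]2)cc1>>COC(=O)c1ccc(-[c:8]2o[cH:6][cH:7][cH:1]2)cc1.[H][H]`, the bond to be made is H8-H6, and the bonds to be broken are H8-C8 and C6-H6. The step drawn here, read from left to right, is a loss of dihydrogen from a five-membered ring (a 1,4-elimination across the ring). Three ring bonds also change their order: C8-C1 rises to a double bond, C7-C6 rises to a double bond, and C1-C7 drops to a single bond. The reactant is a methyl benzoate that carries a dihydrofuran ring at the para position. That ring has five atoms and runs from C8 through the ring oxygen to C6, on to C7 and C1, and back to C8. Its one double bond joins C1 and C7, and each of these two carbons bears one hydrogen. C8 is a stereocentre as drawn: it bears the aryl group and H8 and is bonded to the ring oxygen and to C1. C6 is a methylene carbon: it bears H6 and another hydrogen and is bonded to the ring oxygen and to C7. The two hydrogens that leave are therefore attached to the two ring carbons bonded to the oxygen, and these two carbons are not bonded to each other. The ester group stands on the benzene ring, para to C8, and none of its bonds is among those that change. The organic product is a furan, and its two ring double bonds are the new feature. C8 now bears the aryl group and no hydrogen, and it is no longer a stereocentre, while C6 bears one hydrogen. The second product is the hydrogen molecule. Electronic energies in the gas phase, barriers from the reactant at its lowest located minimum; both levels on geometries from B3LYP-D3(BJ)/def2-SVP. The barrier of this step: 48.2 kcal/mol at B3LYP-D3(BJ)/def2-SVP; 51.8 kcal/mol at ωB97M-V/def2-TZVP; the move, +3.6 kcal/mol. That move has a median of +2.8 kcal/mol in its class (149 steps computed alike) and runs from +2.2 kcal/mol to +3.6 kcal/mol in eight of ten: this step lies at the upper edge of that span. The barrier at B3LYP-D3(BJ)/def2-SVP with the class's median added came within 0.8 kcal/mol of the barrier at ωB97M-V/def2-TZVP in eight of ten or more of these steps: allow for as much on a next step of the class. For this step the sum is 51.0 kcal/mol and the barrier at ωB97M-V/def2-TZVP 51.8 kcal/mol: 0.8 kcal/mol apart, within the allowance.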